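Around the reacting atoms of `N#Cc1cccc([C:3]2=[CH:2][C@H:1]3CC[C@@H:5]2[C:4]3=[O:6])c1>>N#Cc1cccc([C:3]2=[CH:5]CC[CH:1]=[CH:2]2)c1.[C-:4]#[O+:6]` the drawing shows a carbonyl group and an aryl-bearing alkene. As drawn, from left to right, this step is a cheletropic loss of carbon monoxide from a cyclic ketone to a diene. The left side is `N#Cc1cccc([C:3]2=[CH:2][C@H:1]3CC[C@@H:5]2[C:4]3=[O:6])c1`, a bicyclic ketone with seven ring carbons. Its carbonyl carbon C4 carries O6 and forms a bridge between C1 and C5. Each of these two bridgeheads holds one hydrogen and one ring methylene, and the two methylenes are bonded to each other. C1 is also bonded to C2, an alkene carbon with one hydrogen. C5 is also bonded to C3, the other alkene carbon, which carries a phenyl ring with a cyano group meta to that link. The right side has two molecules. One is `N#Cc1cccc([C:3]2=[CH:5]CC[CH:1]=[CH:2]2)c1`, a diene with a six-membered ring. The other is `[C-:4]#[O+:6]`, carbon monoxide, drawn with a triple bond between C4 and O6, a formal minus charge on C4 and a formal plus charge on O6. Two bonds are gone, C1-C4 and C5-C4, and C4 is then bonded to O6 alone. No bond is new between atoms that stood apart on the left. C1-C2 rises to a double bond, C3-C5 rises to a double bond, and C2-C3 drops to a single bond. Reaction energies are differences between the separate, relaxed molecules of the two sides; both levels are run on one set of geometries, from B3LYP-D3(BJ)/def2-SVP; all energies are electronic energies in the gas phase. The reaction energy of this step is 7.2 kcal/mol at B3LYP/def2-SVP, 11.4 kcal/mol at B3LYP-D3(BJ)/def2-SVP, a shift of +4.2 kcal/mol. In this class, with 454 steps counted, shifts run from +2.7 kcal/mol to +4.2 kcal/mol in eight cases of ten, with a median of +3.7 kcal/mol; this step is among those counted and lies at the upper end of that span. On a further step of the class, the class's rule gives that step's reaction energy at B3LYP-D3(BJ)/def2-SVP as the one at B3LYP/def2-SVP plus 3.7 kcal/mol, usually to within 1.0 kcal/mol, as far as that span reaches from the median; it is the shift's spread that the margin measures: how near either level comes to the true value is another matter. Worked on this step, 7.2 kcal/mol plus 3.7 kcal/mol makes 10.9 kcal/mol, against 11.4 kcal/mol at B3LYP-D3(BJ)/def2-SVP, 0.5 kcal/mol away, inside the margin.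

How often such an estimate holds was counted on some computed cases of the class; for further cases it may hold less often.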